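`C[C:8](C)=[CH:7][CH2:5][O:4][S@:9](=O)c1ccc(Br)cc1`

Two methyl groups sit on C8, and a double bond joins C8 to C7. C7 carries one hydrogen and leads to the methylene carbon C5. C5 holds O4, and O4 is bonded to S9, which also carries a second oxygen and a bromophenyl group. The step as drawn is `C[C:8](C)=[CH:7][CH2:5][O:4][S@:9](=O)c1ccc(Br)cc1>>C[C:8](C)([CH:7]=[CH2:5])[S:9](=O)(c1ccc(Br)cc1)=[O:4]`.

The step drawn here, read from left to right, is a [2,3] rearrangement of an allyl sulfinate to an allyl sulfone.

Which bonds change on the way across? C8-S9 forms and C5-O4 breaks. C7-C5 rises to a double bond, C8-C7 drops to a single bond, and O4-S9 rises to a double bond. The reacting atoms form a ring of five atoms at the transition state.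

How high does this one saddle point stand? The answer depends on what is counted, and from where, so the convention comes before any figure. Unless the sentence names something else, read every energy as electronic energy at ωB97M-V/def2-TZVP on geometries from B3LYP-D3(BJ)/def2-SVP in the gas phase and every barrier as measured from the reactant at its lowest located minimum. The step faces a barrier of 32.9 kcal/mol at ωB97M-V/def2-TZVP//B3LYP-D3(BJ)/def2-SVP in the gas phase, in electronic energy, above the reactant at its lowest located minimum.

What becomes of that figure as each further term enters? Zero-point energy is the first of them, and next comes a barrier of 31.6 kcal/mol at ωB97M-V/def2-TZVP//B3LYP-D3(BJ)/def2-SVP in the gas phase, in electronic energy with zero-point energy, above the reactant at its lowest located minimum. Enthalpy is the following kind, and here the step faces a barrier of 31.3 kcal/mol at ωB97M-V/def2-TZVP//B3LYP-D3(BJ)/def2-SVP in the gas phase, in enthalpy, above the reactant at its lowest located minimum.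

And the free energy? The harmonic treatment brings a barrier of 32.9 kcal/mol at ωB97M-V/def2-TZVP//B3LYP-D3(BJ)/def2-SVP in the gas phase, in free energy (harmonic, 1 atm), above the reactant at its lowest located minimum. The treatment of the low modes then brings a barrier of 32.2 kcal/mol at ωB97M-V/def2-TZVP//B3LYP-D3(BJ)/def2-SVP in the gas phase, in free energy (low modes after Grimme, 1 atm), above the reactant at its lowest located minimum.

Does the standard state matter here? A standard state is the reference pressure or concentration at which each species enters a free energy. With the reference changed to a concentration, the harmonic treatment gives a barrier of 32.9 kcal/mol at ωB97M-V/def2-TZVP//B3LYP-D3(BJ)/def2-SVP in the gas phase, in free energy (harmonic, 1 M), above the reactant at its lowest located minimum. The low-mode treatment, on that same reference, gives a barrier of 32.2 kcal/mol at ωB97M-V/def2-TZVP//B3LYP-D3(BJ)/def2-SVP in the gas phase, in free energy (low modes after Grimme, 1 M), above the reactant at its lowest located minimum.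

From which point does the count start? One molecule stands on the left of the drawing, and the path begins at a minimum of that molecule. Counted from that end of the path, the step faces a barrier of 32.9 kcal/mol at ωB97M-V/def2-TZVP//B3LYP-D3(BJ)/def2-SVP in the gas phase, in electronic energy, above the minimum at the reactant end of the path.

Where does the step lead?

The step has a reaction energy of -10.2 kcal/mol at ωB97M-V/def2-TZVP//B3LYP-D3(BJ)/def2-SVP in the gas phase, in electronic energy, between the minima at the two ends of the path.

The path also shows a reaction energy of 2.7 kcal/mol at B3LYP-D3(BJ)/def2-SVP in the gas phase, in electronic energy, between the minima at the two ends of the path.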